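When `C[N-][N+]#Cc1ccc(F)cc1` meets `C/C=C\C=O`, how can the two ends of the double bond pair up, and what does the calculation say about each pairing?

Good place to begin, and the drawings carry us a good way. Look at the labelled structure `C[N-:1][N+:2]#[C:4]c1ccc(F)cc1`. N1 carries a methyl group and a formal negative charge, N2 in the middle carries a formal positive charge, and C4 carries the fluorophenyl ring. Now look at `C/[CH:7]=[CH:3]\C=O`. Its double bond joins C7, which carries a methyl group, to C3, which carries the formyl group.

Each molecule therefore offers two reacting atoms: N1 and C4 in one, C3 and C7 in the other. That allows two pairings. Here is the one that puts the formyl-bearing carbon at nitrogen: `C[N-:1][N+:2]#[C:4]c1ccc(F)cc1.C/[CH:7]=[CH:3]\C=O>>C[N:1]1[N:2]=[C:4](c2ccc(F)cc2)[C@@H:7](C)[C@H:3]1C=O`. On this path C4-C7 and N1-C3 form, and a five-membered ring closes. Here is the one that puts the formyl-bearing carbon at carbon: `C[N-:1][N+:2]#[C:4]c1ccc(F)cc1.C/[CH:7]=[CH:3]\C=O>>C[N:1]1[N:2]=[C:4](c2ccc(F)cc2)[C@H:3](C=O)[C@@H:7]1C`. On this path C4-C3 and N1-C7 form, and a five-membered ring closes as well.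

Compare the two products atom by atom. Both keep the methyl group on N1 and the fluorophenyl ring on C4, and both have N2 double-bonded to C4. On either path C3-C7 drops to a single bond. The drawings part on one point: the formyl group stands on the ring carbon bonded to N1 in one product, and on the ring carbon bonded to C4 in the other.

The drawings leave three questions open. How far has each new bond come at each transition state? How high is each barrier? And in what respects do the two transition states differ?

Before we go on, a word on the yardstick: by bond order is meant the Wiberg bond order in the IAO basis, at B3LYP-D3(BJ)/def2-SVP. On both paths the reacting atoms form a ring of five atoms at the transition state, and the carbonyl group that takes no part is s-trans.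

Let us follow the formyl-bearing carbon at nitrogen path. C4-C7 stands at 28% of its change in bond order at the transition state of the formyl-bearing carbon at nitrogen path, and N1-C3 stands at 16% of its change in bond order.

Now the same look at the formyl-bearing carbon at carbon path. C4-C3 stands at 19% of its change in bond order at the transition state of the formyl-bearing carbon at carbon path, and N1-C7 stands at 28% of its change in bond order.

With both saddle points described, we can turn to the barriers. The setting, unless another is named: electronic energy, ωB97M-V/def2-TZVP//B3LYP-D3(BJ)/def2-SVP, the gas phase, with a barrier measured from the separated molecules. In the calculation, from the formyl-bearing carbon at carbon path to the formyl-bearing carbon at nitrogen path the barrier in electronic energy above the separated molecules at ωB97M-V/def2-TZVP//B3LYP-D3(BJ)/def2-SVP in the gas phase goes up by 1.1 kcal/mol, from -0.3 kcal/mol to 0.8 kcal/mol. Setting the two paths side by side, the formyl-bearing carbon at carbon path is favoured over the formyl-bearing carbon at nitrogen path, of the paths computed.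

What, then, sets the two transition states apart? Start with their place along the path: the transition state is early in both paths. How far have the new bonds come on average? Here, the mean share of their change in bond order that the two forming bonds have made at the transition state of the formyl-bearing carbon at carbon path, 23%, and that at the transition state of the formyl-bearing carbon at nitrogen path, 22%, are about the same. And how evenly do the two new bonds share the progress on each path? For that question, the synchronicity at the transition state of the formyl-bearing carbon at carbon path, 0.80, is larger than that at the transition state of the formyl-bearing carbon at nitrogen path, 0.72.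

Next, the products of the two paths. Comparing them, the reaction energy in electronic energy between the separate, relaxed molecules of the two sides at ωB97M-V/def2-TZVP//B3LYP-D3(BJ)/def2-SVP in the gas phase on the formyl-bearing carbon at carbon path, -70.8 kcal/mol, is lower than that on the formyl-bearing carbon at nitrogen path, -69.5 kcal/mol.

One further look at the barriers remains, this time at the level of the geometries: the barrier in electronic energy above the separated molecules at B3LYP-D3(BJ)/def2-SVP in the gas phase on the formyl-bearing carbon at carbon path, -3.6 kcal/mol, and that on the formyl-bearing carbon at nitrogen path, -2.8 kcal/mol, are about the same.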